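Student: How high is the barrier when the amidine carbon of `[H]/N=C(/N)C(=C)C(=O)O` moves from carbon to oxygen, and what does the transition state look like?

Tutor: Let us begin where a forecaster began who saw only the drawn structures. The forecaster pictured a shift of one carbon across a three-atom unit. It reasoned that such a shift through a small ring should be disfavoured by orbital topology, so the climb should be costly. The forecaster thought that the two nitrogens on the migrating carbon could steady positive charge there, and that this help should take something off the cost. The forecaster argued that a carbon-carbon bond would be traded for a weaker carbon-oxygen bond (a mistaken premise, since a carbon-oxygen single bond is normally at least as strong as a carbon-carbon one), so the step should cost energy. From this the forecaster inferred that the transition state should come late and look like the product. It expected the new bond to oxygen to be the shorter of the two bonds to the migrating carbon at that point.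

Now the structures themselves. In the labelled reactant `[H]/N=[C:9](/N)[C:6](=C)[C:2](O)=[O:8]`, C9 carries the imine nitrogen and the amino group and is joined to C6. C6 also bears the terminal methylene group and the acid carbon C2. O8 is the carbonyl oxygen on C2. In the product `[H]/N=[C:9](/N)[O:8][C:2](O)=[C:6]=C`, C9 sits on O8. C9-O8 forms, and C9-C6 breaks. C2-O8 drops to a single bond. C2-C6 rises to a double bond, so C6 becomes the middle atom of an allene. At the transition state the reacting atoms C9, C6, C2 and O8 make a ring of four atoms.

Take the geometry of that ring, starting with the new bond. The optimised saddle point has C9-O8 measuring 1.88 Å at the transition state, on the way to C9-O8 measuring 1.40 Å at the product end of the path. The blind forecast of 1.95 Å for C9-O8 at the transition state was 0.07 Å too long, which counts as a hit. The old bond starts as C9-C6 measuring 1.50 Å at the reactant end of the path, and the saddle point shows C9-C6 measuring 2.34 Å at the transition state. On this second distance, the forecast of 2.10 Å for C9-C6 was 0.24 Å too short.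

How far along is each bond in electronic terms? A word on definitions: the bond orders are of Wiberg's kind, in the IAO basis and the charges are IAO charges, at B3LYP-D3(BJ)/def2-SVP. By that count C9-O8 stands at 40% of its change in bond order at the transition state, while C9-C6 stands at 79% of its change in bond order. Over the pair, the two forming and breaking bonds have made 59% of their change in bond order on average. As to where the saddle point lies on the path, the blind forecast that the transition state would be late does not hold: the transition state is central.

That leaves your question about the height. The convention comes before the value: what follows is electronic energy at M06-2X/def2-TZVP on geometries from B3LYP-D3(BJ)/def2-SVP in the gas phase wherever nothing else is named, with each barrier counted from the minimum at the reactant end of the path. The calculation finds a 90.2 kcal/mol barrier in electronic energy above the minimum at the reactant end of the path at M06-2X/def2-TZVP//B3LYP-D3(BJ)/def2-SVP in the gas phase. Against that figure, the blind forecast of 58.0 kcal/mol for the barrier in electronic energy above the minimum at the reactant end of the path at M06-2X/def2-TZVP//B3LYP-D3(BJ)/def2-SVP in the gas phase was 32.2 kcal/mol too low.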